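In `C[C:1](C[C:2](N)([NH2:6])[CH2:3]O)=[O:8]>>[H]/[N:6]=[C:2](\N)C[C:1](C)([OH:8])[CH2:3]O`, the bonds to make are C3-C1 and O8-H6, and the bonds to break are C2-C3 and N6-H6. A class here gathers steps in which the same bonds change; in this step a carbon-carbon bond forms, a hydrogen-oxygen bond forms, a carbon-carbon bond breaks, a hydrogen-nitrogen bond breaks, a carbon-nitrogen single bond becomes a double bond and a carbon-oxygen double bond becomes a single bond; its fellow members are steps that start from one molecule, from a public data set, recomputed here. The class takes in which changing bonds share an atom and leaves out all else in a structure; in size the members go up to 10 non-hydrogen atoms.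

What is the reactant? It is an open-chain ketone. C1 holds the carbonyl oxygen O8 and a methyl group, and a methylene links C1 to C2. C2 has four single bonds: to two amino groups, one of them N6, to that methylene and to C3. C3 is a methylene carbon that bears a hydroxyl group. H6 is one of the two hydrogens on N6.

Which bonds change order? C1-O8 drops to a single bond, and C2-N6 rises to a double bond.

Which atoms make up the ring at the saddle point? C1, O8, H6, N6, C2 and C3 are the reacting atoms, and there they form a ring of six atoms.

What is new in the product? C1 now has four single bonds: to the methyl group, the methylene, C3 and O8, which bears the former H6 as a hydroxyl group. C2 is now the central carbon of an amidine, double-bonded to N6, which keeps one hydrogen, and single-bonded to the amino group and the methylene.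

Both barriers are electronic energies in the gas phase, counted from the minimum at the reactant end of the path, on geometries from B3LYP-D3(BJ)/def2-SVP. +8.2 kcal/mol: by so much this step's barrier moves from B3LYP-D3(BJ)/def2-SVP, 58.8 kcal/mol, to ωB97M-V/def2-TZVP, 67.0 kcal/mol. The 60 steps of its class computed alike show +4.8 kcal/mol in the median for that change, eight of ten between +2.3 kcal/mol and +8.0 kcal/mol: this step lies over the upper end of that span. For a next step computed alike expect the barrier at ωB97M-V/def2-TZVP within 3.2 kcal/mol of its barrier at B3LYP-D3(BJ)/def2-SVP plus the class's median: eight of ten or more of the counted steps lay inside. Taken as it is, this step's barrier at B3LYP-D3(BJ)/def2-SVP misses the one at ωB97M-V/def2-TZVP by 8.2 kcal/mol; the class's median added gives a sum of 63.6 kcal/mol, 3.4 kcal/mol away: outside the allowance. This step is one of the 60 steps counted.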